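`O=[C:8]1[O:11][C@@H:1]2[CH:5]=[CH:10][C@@:7]1(C(F)(F)F)[C:6](C(F)(F)F)=[CH:9]2>>O=[C:8]=[O:11].FC(F)(F)[c:7]1[cH:10][cH:5][cH:1][cH:9][c:6]1C(F)(F)F`

`CS[C:6]1=[CH:9][C@@H:1]2[O:11][C:8](=O)[C@@:7]1(C(F)(F)F)[CH:10]=[CH:5]2>>O=[C:8]=[O:11].CS[c:6]1[c:7](C(F)(F)F)[cH:10][cH:5][cH:1][cH:9]1`

Taken from left to right as drawn, each of the two reactions is a retro-Diels-Alder loss of carbon dioxide from the bicyclic adduct of a 2-pyrone and an alkyne.

The single change between the two structures is the group on C6: a trifluoromethyl group in the trifluoromethyl member, a methylthio group, attached through sulfur, in the methylthio member. On the left-hand side of each reaction stands one bicyclic lactone. Its six-membered carbocycle is made up of C1, C5, C10, C7, C6 and C9, with double bonds C10-C5 and C6-C9, and a bridge of C8 and O11 links C7 to C1; C8 carries the carbonyl oxygen and C7 a further trifluoromethyl group. On the right-hand side stand two molecules: carbon dioxide, built from C8, O11 and the carbonyl oxygen, and a benzene ring with substituents on the neighbouring carbons C7 and C6. Two bonds break, C7-C8 and C1-O11, and no bond joins two atoms that were unbonded on the left. O11-C8 rises to a double bond. In the ring, C7-C10, C7-C6, C5-C1 and C1-C9 gain double-bond character, and on the right all six ring bonds, C10-C5 and C6-C9 among them, are benzene bonds. The changed group sits on C6 on both sides of both reactions. C6 is bonded to C7, an end of the breaking bond C7-C8, which places the group next to that atom; between C6 and C1, the end of C1-O11, stands C9.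

Which member has the lower, that is the more negative, reaction energy is said only for differences above 1.0 kcal/mol; reactants and products keep the structures optimised at B3LYP-D3(BJ)/def2-SVP, where their harmonic frequencies are computed as well; both reaction energies are defined alike: the difference between the separate, relaxed molecules of the two sides, with the left-hand side subtracted; what is compared throughout is the reaction energy at B3LYP-D3(BJ)/def2-SVP in the gas phase; the zero-point-corrected energy of a molecule is its electronic energy together with what its harmonic vibrations hold at absolute zero.

Taken in electronic energy, the reaction energy is -50.4 kcal/mol in the trifluoromethyl member's case and -47.6 kcal/mol in the methylthio member's; the difference comes to 2.8 kcal/mol, and the lower value belongs to the trifluoromethyl member.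

The trifluoromethyl member has a reaction energy of -52.0 kcal/mol in the zero-point-corrected energy, the methylthio member one of -49.4 kcal/mol; the trifluoromethyl member's reaction energy is the lower of the two, by 2.6 kcal/mol.

Subtracting the trifluoromethyl member's reaction energy from the methylthio member's gives the energy of a formal exchange: the methylthio member's reaction forwards, the trifluoromethyl member's backwards.

The step from electronic energy to the zero-point-corrected energy changes the reaction energy of the trifluoromethyl member by -1.6 kcal/mol and that of the methylthio member by -1.8 kcal/mol; the difference was +2.8 kcal/mol and becomes +2.6 kcal/mol: a change of 0.2 kcal/mol.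

For this class the count runs over 329 pairs, which draw on 247 reactions: the median sizes are 1.8 kcal/mol for the shift of a reaction energy and 0.1 kcal/mol for the change of a difference; in eight pairs out of ten the change stays at 0.2 kcal/mol or less; 250 pairs can be ranked in electronic energy, and in the zero-point-corrected energy the ranking is unchanged in 243, reversed in none and lost, as too close, in 7; the pairs counted for the class include this pair.

Looking ahead to the next pair of this class, no correction is applied: the difference in electronic energy is taken over in the zero-point-corrected energy, and eight times out of ten that misses by 0.2 kcal/mol or less; the lower member stays the lower in 243 of 250 pairs that can be ranked; for a single reaction energy the median shift is 1.8 kcal/mol: at least twice a difference's 0.1 kcal/mol; what is measured is the change of the kind of energy, not the error of the harmonic treatment.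

This pair's own difference changes by 0.2 kcal/mol between the two settings, within the rule's 0.2 kcal/mol; the ranking is the same both times: the trifluoromethyl member lies lower in electronic energy and in the zero-point-corrected energy.

How often such an estimate holds was counted on some computed cases of the class; for further cases it may hold less often.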